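What does the step `CC(=O)OC[C:6]1=[C:1](C)[O:4][C:7](=[O:2])[C:5]1=[O:3]>>CC(=O)OC[C:6]([C:1](C)=[O:4])=[C:5]=[O:3].[C-:7]#[O+:2]` do to its bonds, and what barrier does the calculation give for it?

The reactant `CC(=O)OC[C:6]1=[C:1](C)[O:4][C:7](=[O:2])[C:5]1=[O:3]` has a five-membered ring of four carbons and one oxygen. C1 carries a methyl group, is bonded to the ring oxygen O4 and is joined by a double bond to C6. C6 carries the acetoxymethyl group, a methylene bearing an acetate ester, and no bond of that group changes in this step. Next to C6 stands C5, a ketone carbon with its oxygen O3. C7 stands between C5 and O4 and is the lactone carbonyl carbon, with its oxygen O2. C5 and C7 are directly bonded, which puts two carbonyl groups side by side in the ring. The products are `CC(=O)OCC(=C=O)C(C)=O` and `[C-]#[O+]`.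

As drawn, from left to right, this step is a loss of carbon monoxide from a furan-2,3-dione to an alpha-oxoketene.

Two bonds of the ring break, O4-C7 and C7-C5. These are the two ring bonds of C7, and they are all that ties C7 to the rest of the molecule. C7 departs with O2 as carbon monoxide, and the C7-O2 bond rises to a triple bond as drawn. The ring is open in the organic product, a chain in which O4 is a ketone oxygen: O4-C1 rises to a double bond, and C1 bears O4, its methyl group and C6. C6-C1 drops to a single bond and C5-C6 rises to a double bond. C5 is now the central carbon of a ketene, bonded to O3 and C6, and C6 bears the acetoxymethyl group and the acetyl carbon C1.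

Barriers from the reactant at its lowest located minimum, in electronic energy, in the gas phase, on geometries optimised at B3LYP-D3(BJ)/def2-SVP. From M06-2X/def2-TZVP to ωB97M-V/def2-TZVP this step's barrier goes from 31.3 kcal/mol to 30.5 kcal/mol: by -0.8 kcal/mol. Among the 219 steps of its class computed alike the median move is -1.0 kcal/mol; between -1.5 kcal/mol and -0.4 kcal/mol lie eight of ten: this step lies inside that span. What to allow for on a next step of this class computed alike: 0.6 kcal/mol around the barrier at M06-2X/def2-TZVP with the class's median added, as in eight of ten or more of these steps. On this step itself 31.3 kcal/mol with the median added gives 30.3 kcal/mol, 0.2 kcal/mol from the 30.5 kcal/mol at ωB97M-V/def2-TZVP: within that allowance.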